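`CC(=O)[C:1]([C:10](C)=[O:4])=[C:8]=[O:5].C[CH:7]=[O:9]>>CC(=O)[C:1]1=[C:10](C)[O:4][C@@H:7](C)[O:9][C:8]1=[O:5]`

`C[C:10](=[O:4])[C:1](c1ccco1)=[C:8]=[O:5].C[CH:7]=[O:9]>>C[C:10]1=[C:1](c2ccco2)[C:8](=[O:5])[O:9][C@H:7](C)[O:4]1`

The pair shown is made of two reactions of a single class: from left to right as drawn, a [4+2] cycloaddition of an alpha-oxoketene with a carbonyl compound to a 1,3-dioxin-4-one each time.

Acetaldehyde stands on the left-hand side of the acetyl member and of the 2-furyl member alike, beside an alpha-oxoketene whose C1 bears the ketene carbon C8, with O5 on it, and the carbonyl carbon C10, with O4 and a methyl group on it. On the right-hand side of each stands a single molecule, built on a six-membered ring of C1, C10, O4, C7, O9 and C8. O4-C7 forms and C8-O9 forms, and these two new bonds close the ring. O4-C10 drops to a single bond, C1-C8 drops to a single bond, and C7-O9 drops to a single bond, while C10-C1 rises to a double bond. No pair of atoms bonded on the left-hand side is left unbonded on the right-hand side. The one group changed from member to member is the substituent on C1: an acetyl group in the acetyl member, a 2-furyl group in the 2-furyl member. It is bonded to C1 on both sides of each reaction, so it sits directly on an atom whose bonds change, and outside the ring on the right-hand side.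

Lower means more negative or less positive, and a lower member is named only where the two differ by more than 1.0 kcal/mol; neither kind of energy has structures of its own: structures and harmonic frequencies are those of B3LYP-D3(BJ)/def2-SVP; a reaction energy is, for both members, the difference between the separate, relaxed molecules of the two sides, left-hand side subtracted from right-hand side; the reaction energies compared come from the single level B3LYP-D3(BJ)/def2-SVP, for the gas phase; free energy is meant at 298.15 K, with each molecule as an ideal gas at 1 atm; both reactions join two molecules into one; the entropy lost with the free motion of two molecules enters only the free energy, with a plus sign.

In electronic energy the acetyl member shows a reaction energy of -33.7 kcal/mol, the 2-furyl member one of -36.6 kcal/mol: a difference of 2.9 kcal/mol, and the 2-furyl member lies lower.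

The acetyl member has a reaction energy of -13.6 kcal/mol in free energy, the 2-furyl member one of -16.3 kcal/mol: the 2-furyl member is lower in reaction energy by 2.7 kcal/mol.

The difference, the 2-furyl member's reaction energy less the acetyl member's, is what a formal exchange would cost or give: the 2-furyl member's reaction forwards together with the acetyl member's backwards.

From electronic energy to free energy, +20.1 kcal/mol is the shift of the acetyl member's reaction energy and +20.3 kcal/mol that of the 2-furyl member's; that takes the difference from -2.9 kcal/mol to -2.7 kcal/mol: a change of 0.2 kcal/mol.

In this class, where 824 pairs of 468 reactions are counted, signs aside, the median is 19.7 kcal/mol for a reaction energy's shift and 0.4 kcal/mol for a difference's change, and 0.8 kcal/mol bounds the change in eight pairs out of ten; of 551 pairs with a lower member in electronic energy, that member is still the lower in free energy in 498, the other one in 3, and the call is too close in 50; this pair was itself counted.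

Given a further pair from this class, take the difference in free energy to be its value in electronic energy: within 0.8 kcal/mol of that value eight times out of ten; of the 551 ranked pairs the ranking survives in 498; the 0.4 kcal/mol of a difference compares with 19.7 kcal/mol for a reaction energy on its own: at least double; what is measured is the change of the kind of energy, not the error of the harmonic treatment.

Carried over unchanged, this pair's difference would be off by 0.2 kcal/mol, within the 0.8 kcal/mol allowed; and the 2-furyl member keeps the lower reaction energy from electronic energy to free energy.

How often such an estimate holds was counted on some computed cases of the class; for further cases it may hold less often.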